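`C[C:7]1(C)[CH:4]=[C:9](c2cc(F)cc(F)c2)[CH:3]=[CH:5][S:2]1>>C[C:7](C)=[CH:4]/[C:9](c1cc(F)cc(F)c1)=[CH:3]\[CH:5]=[S:2]`

`C[C:7]1(C)[CH:4]=[C:9](c2c(F)c(F)c(F)c(F)c2F)[CH:3]=[CH:5][S:2]1>>C[C:7](C)=[CH:4]/[C:9](c1c(F)c(F)c(F)c(F)c1F)=[CH:3]\[CH:5]=[S:2]`

One class holds both reactions shown: taken from left to right as drawn, either one is a six-electron ring opening of a 2H-thiopyran, in which the bond from sulfur to the saturated ring carbon breaks, to an open-chain thiocarbonyl compound with a cis middle double bond.

Same in both, the 3,5-difluorophenyl member and the pentafluorophenyl member: the left-hand side is a six-membered ring of one sulfur and five carbons, with two ring double bonds and one saturated ring carbon bearing two methyl groups, and the right-hand side is an open chain. Going round the ring on the left: S2, C5, C3, C9, C4, C7, back to S2. C7 is the saturated carbon, and the drawn double bonds there are C4-C9 and C3-C5.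

Now the changes, the same for both members. S2-C7 breaks, and the ring is open. S2-C5 rises to a double bond, which makes the sulfur end a thiocarbonyl. C7-C4 rises to a double bond. C9-C3 rises to a double bond. C4-C9 drops to a single bond. C3-C5 drops to a single bond. The chain on the right has S2 at one end and C7, with its methyl groups, at the other.

The one group changed is the aryl group on C9: 3,5-difluorophenyl in one member, pentafluorophenyl in the other. On each side it is bonded directly to C9, the atom shared by C4-C9 and C9-C3. S2-C7 lies off C9: C4 separates C9 from C7, and C3 and C5 separate C9 from S2.

Gas phase and electronic energy are common to the four reaction energies; the same structures, those optimised at B3LYP-D3(BJ)/def2-SVP, are used at both levels; one definition serves both members: right-hand side less left-hand side, taken between the reactant and the product, each at its lowest located minimum; lower means further towards the negative; at 1.0 kcal/mol or less apart, two reaction energies are too close to call.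

At B3LYP/def2-SVP, 10.9 kcal/mol is computed as the reaction energy of the 3,5-difluorophenyl member, 12.9 kcal/mol as that of the pentafluorophenyl member; the 3,5-difluorophenyl member's reaction energy is the lower of the two, by 2.0 kcal/mol.

The 3,5-difluorophenyl member has a reaction energy of 13.2 kcal/mol at B3LYP-D3(BJ)/def2-SVP, the pentafluorophenyl member one of 15.4 kcal/mol; the difference comes to 2.2 kcal/mol, and the lower value belongs to the 3,5-difluorophenyl member.

Run the pentafluorophenyl member's reaction forwards and the 3,5-difluorophenyl member's backwards, on paper: the energy of that exchange is the pentafluorophenyl member's reaction energy less the 3,5-difluorophenyl member's.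

As the level changes, the 3,5-difluorophenyl member's reaction energy shifts by +2.3 kcal/mol, the pentafluorophenyl member's by +2.5 kcal/mol; the difference reads +2.0 kcal/mol at B3LYP/def2-SVP and +2.2 kcal/mol at B3LYP-D3(BJ)/def2-SVP and so changes by 0.2 kcal/mol.

From 242 reactions of this class 263 pairs were formed and counted: a pair's difference changes by a median of 0.3 kcal/mol, against 3.0 kcal/mol for a reaction energy alone, both as sizes; in eight pairs out of ten the change is 1.5 kcal/mol or less; a lower member can be named at B3LYP/def2-SVP in 220 pairs: at B3LYP-D3(BJ)/def2-SVP the same member is lower in 215, the other in none, and the call is too close in 5; the pairs counted for the class include this pair.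

On a further pair from this class, the difference at B3LYP-D3(BJ)/def2-SVP can be put equal to the one at B3LYP/def2-SVP, a rule that is off by 1.5 kcal/mol or less eight times out of ten; of the 220 ranked pairs the ranking survives in 215; for a single reaction energy the median shift is 3.0 kcal/mol: at least twice a difference's 0.3 kcal/mol; whether either level is right in itself, these counts do not say.

In this pair the difference changes by 0.2 kcal/mol, within the rule's 1.5 kcal/mol; and the 3,5-difluorophenyl member keeps the lower reaction energy from B3LYP/def2-SVP to B3LYP-D3(BJ)/def2-SVP.

How often such an estimate holds was counted on some computed cases of the class; for further cases it may hold less often.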